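Let us look at what sits where before we draw any arrows. On one side of the board we have `C=C[N:2]=[N+:4]=[N-:9]`, an azide: the vinyl group sits on N2, N4 stands in the middle of the chain, and N9 is the terminal nitrogen. On the other side we have `O=[N+]([O-])c1cccc([C:3]#[CH:7])c1`, with the triple bond between C3 and C7. C3 carries the aryl ring, a nitro group stands meta on that ring, and C7 carries a hydrogen.

The two ends of the azide can pair with the two ends of the alkyne in two ways, and that is our fork. We write the path called substituted carbon at terminal nitrogen as `C=C[N:2]=[N+:4]=[N-:9].O=[N+]([O-])c1cccc([C:3]#[CH:7])c1>>C=C[n:2]1[n:4][n:9][c:3](-c2cccc([N+](=O)[O-])c2)[cH:7]1`. Here N2-C7 forms and N9-C3 forms, and the aryl ring stands next to N9 in the product. The path called substituted carbon at substituted nitrogen is `C=C[N:2]=[N+:4]=[N-:9].O=[N+]([O-])c1cccc([C:3]#[CH:7])c1>>C=C[n:2]1[n:4][n:9][cH:7][c:3]1-c1cccc([N+](=O)[O-])c1`. Here N2-C3 forms and N9-C7 forms, and the vinyl group and the aryl ring stand on neighbouring ring atoms, N2 and C3. Both products hold a five-membered ring with three nitrogens in a row.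

What would one expect from these drawings alone? The forecaster reasoned that the nitro-bearing ring would make the alkyne electron-poor. It thought that the filled orbital of the azide would be concentrated on N2. The forecaster argued that the empty orbital of the alkyne would be concentrated on C7 since C3 would share its density with the ring. Electronic matching should then favour N2-C7. On the rival path the vinyl group and the aryl ring would have to approach each other, and that should raise the barrier. The forecaster expected that the substituted carbon at terminal nitrogen path would have the lower barrier.

What follows is electronic energy at ωB97M-V/def2-TZVP on geometries from B3LYP-D3(BJ)/def2-SVP in the gas phase, with each barrier counted from the separated molecules, wherever nothing else is named. The blind forecast that the substituted carbon at terminal nitrogen path would have the lower barrier does not hold: the barrier in electronic energy above the separated molecules at ωB97M-V/def2-TZVP//B3LYP-D3(BJ)/def2-SVP in the gas phase on the substituted carbon at substituted nitrogen path, 19.8 kcal/mol, and that on the substituted carbon at terminal nitrogen path, 20.7 kcal/mol, are about the same.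

On the gap itself, the barrier in electronic energy above the separated molecules at ωB97M-V/def2-TZVP//B3LYP-D3(BJ)/def2-SVP in the gas phase of the substituted carbon at terminal nitrogen path and that of the substituted carbon at substituted nitrogen path lie 0.9 kcal/mol apart, which counts as about the same. The substituted carbon at substituted nitrogen path and the substituted carbon at terminal nitrogen path lie too close to name a winner.

Now we walk each path up to its saddle point. Charges are IAO charges and bond orders are Wiberg bond orders in the IAO basis, at B3LYP-D3(BJ)/def2-SVP. The transition state is early in both paths. Take the substituted carbon at terminal nitrogen path: N2-C7 has made 23% of its change in bond order at the transition state of the substituted carbon at terminal nitrogen path, and N9-C3 has made 21% of its change in bond order. Comparing those two bonds, N2-C7 and N9-C3 are about equally far along at the transition state of the substituted carbon at terminal nitrogen path. On the azide end of this structure we find -0.16 e on N2 at the transition state of the substituted carbon at terminal nitrogen path. The alkyne carbons carry -0.16 e on C7 and -0.05 e on C3.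

Now the substituted carbon at substituted nitrogen path, at its own transition state: N2-C3 has made 20% of its change in bond order at the transition state of the substituted carbon at substituted nitrogen path, and N9-C7 has made 25% of its change in bond order. On the azide end of this structure we find -0.18 e on N2. The alkyne carbons carry -0.01 e on C3 and -0.20 e on C7. Setting the terminal nitrogen of the two structures side by side, the charge on N9 at the transition state of the substituted carbon at substituted nitrogen path, -0.13 e, and that at the transition state of the substituted carbon at terminal nitrogen path, -0.14 e, are about the same.

Now the two rings at the end of the paths. The reaction energy in electronic energy between the separate, relaxed molecules of the two sides at ωB97M-V/def2-TZVP//B3LYP-D3(BJ)/def2-SVP in the gas phase on the substituted carbon at substituted nitrogen path, -70.4 kcal/mol, is higher than that on the substituted carbon at terminal nitrogen path, -74.2 kcal/mol.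

We come back to the barriers once more and write them beside each other on the board: the barrier in electronic energy above the separated molecules at B3LYP-D3(BJ)/def2-SVP in the gas phase on the substituted carbon at terminal nitrogen path, 14.7 kcal/mol, is higher than that on the substituted carbon at substituted nitrogen path, 13.4 kcal/mol.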